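`C[SiH2:7][CH2:2]/[CH:4]=[CH:8]/F>>C[SiH2:7][C@@H:8](F)[CH:4]=[CH2:2]`

`C[SiH2:7][CH2:2]/[CH:4]=[CH:8]/c1ccc(F)cc1>>C[SiH2:7][C@H:8](c1ccc(F)cc1)[CH:4]=[CH2:2]`

Each of the two reactions drawn here, read from left to right, is a 1,3-silyl shift of an allylsilane.

Both reactions start from the same silyl frame: Si7 carries a methyl group and two hydrogens and is bonded to the methylene carbon C2, which is joined to C4, and C4 is double-bonded to C8. The same two bonds are drawn as changing in the fluoro member and in the 4-fluorophenyl member: Si7-C8 forms and Si7-C2 breaks. C4-C8 drops to a single bond and C2-C4 rises to a double bond. The methyl group and both hydrogens stay on Si7 throughout. The one group that is changed stands on C8: a single fluorine atom in the fluoro member, and in the 4-fluorophenyl member a benzene ring bonded to C8 through one ring carbon, with fluorine on the ring carbon para to it. In each member this group sits directly on an atom that gains a bond, the atom that receives Si7, and it stays on C8 in the product. Each product has C8 bonded to Si7, C4, one hydrogen and the varied group, and C4 and C2 now form a terminal vinyl group. With four different substituents, C8 is a stereocentre in both products, and each is drawn as one configuration.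

Both members' barriers are counted from the reactant at its lowest located minimum; both kinds of energy are asked on one set of geometries, optimised at B3LYP-D3(BJ)/def2-SVP, with the harmonic frequencies from there; the numbers compared are barriers at B3LYP-D3(BJ)/def2-SVP in the gas phase; a gap is called only where it is larger than 1.0 kcal/mol; to get the zero-point-corrected energy, the harmonic vibrations' zero-point energy is added to the electronic energy. The fluoro member comes to a barrier of 54.8 kcal/mol in electronic energy, the 4-fluorophenyl member to one of 47.9 kcal/mol: the two lie 6.9 kcal/mol apart, and the 4-fluorophenyl member has the lower barrier. The fluoro member's barrier stands at 53.5 kcal/mol and the 4-fluorophenyl member's at 46.7 kcal/mol in the zero-point-corrected energy: the two lie 6.8 kcal/mol apart, and the 4-fluorophenyl member has the lower barrier. Going from electronic energy to the zero-point-corrected energy, the barrier of the fluoro member moves by -1.3 kcal/mol, that of the 4-fluorophenyl member by -1.2 kcal/mol; the 4-fluorophenyl member's barrier less the fluoro member's makes a gap of -6.9 kcal/mol before the change and of -6.8 kcal/mol after, a move of 0.1 kcal/mol. Over 245 counted pairs, made of 186 reactions of this class, the median size of a barrier's move is 1.0 kcal/mol, that of a gap's move 0.1 kcal/mol; 0.2 kcal/mol or less holds for eight of ten gaps; counted over the 158 pairs whose gap is called in electronic energy: the same order in the zero-point-corrected energy in 152, the other order in none, too close to call in 6; this pair is one of those counted. If a further pair of this class is in question, carry the gap over from electronic energy to the zero-point-corrected energy unchanged and allow 0.2 kcal/mol, which covers eight cases of ten; against a gap's 0.1 kcal/mol, a barrier's own median move is 1.0 kcal/mol: twice as much or more; the 0.2 kcal/mol comes from the spread of the gaps' moves and holds nothing of the error of the harmonic treatment. The gap of this pair moves by 0.1 kcal/mol, which lies within the 0.2 kcal/mol of eight in ten; and the order stands: the lower barrier is the 4-fluorophenyl member's in electronic energy and in the zero-point-corrected energy.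

How often such an estimate holds was counted on some computed cases of the class; for further cases it may hold less often.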